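`CC(C)/[CH:2]=[S+:9]/[O-:5].Fc1cccc([CH:6]=[CH2:1])c1`

The ring to keep your eye on has five atoms, C2, S9, O5, C6 and C1, and it stands at the transition state of this reaction: `CC(C)/[CH:2]=[S+:9]/[O-:5].Fc1cccc([CH:6]=[CH2:1])c1>>CC(C)[C@H:2]1[S:9][O:5][C@H:6](c2cccc(F)c2)[CH2:1]1`. Take the two partners one at a time. The sulfur compound `CC(C)/[CH:2]=[S+:9]/[O-:5]` brings a chain of three atoms: C2, which carries the isopropyl group and one hydrogen, then S9, then O5. As drawn, C2 and S9 share a double bond, S9 carries a formal plus and O5 a formal minus. The alkene `[CH2:1]=[CH:6]c1cccc(F)c1` brings two atoms: C6, which carries the fluorophenyl group, and C1, the methylene end. The fluorine stands meta to the vinyl group on the benzene ring, outside the atoms that react.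

Now join the chain ends to the alkene the way the product is drawn, `CC(C)[C@@H:2]1[CH2:1][C@@H:6](c2cccc(F)c2)[O:5][S:9]1`. C2 meets C1, and O5 meets C6, the carbon with the aromatic ring on it. Sulfur makes no new bond to the alkene carbons: S9 stays between C2 and O5. Count the bonds: two form, and the two double bonds at the reacting atoms end up single. Both formal charges are gone in the product. That product is a saturated five-membered ring running C2, S9, O5, C6, C1 and back to C2, with the isopropyl group on C2 and the fluorophenyl group on C6, and both of those carbons are stereocentres as drawn. S9-O5 is drawn as a single bond on both sides of the arrow. The transition state of this step has the exo shape. How high is the barrier to closing this ring?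

No structure was relaxed in a solvent: each number there rests on single points at the gas-phase geometries and is set against the gas phase; energies are electronic, at B3LYP-D3(BJ)/def2-SVP, the barrier counted from the complex of the two partners; 0.5 kcal/mol or less counts as about the same. The calculation finds a barrier of 15.8 kcal/mol in the gas phase for this ring closure. With the conductor-like model, acetonitrile lowers the barrier by 0.5 kcal/mol; toluene lowers it by 0.2 kcal/mol: both count as about the same as in the gas phase. With SMD, acetonitrile lowers the barrier by 1.3 kcal/mol; toluene lowers it by 0.8 kcal/mol. For acetonitrile SMD leaves the barrier 0.8 kcal/mol below the conductor-like model's, the larger of the two gaps between the models. The charges are IAO charges. The labelled atoms are C2, S9, O5, C6 and C1: in the same step C2-C1 forms, O5-C6 forms, C2-S9 drops to a single bond and C1-C6 drops to a single bond. The labelled atoms bear 0.44 e less charge, whatever its sign, at the transition state than at the reactant end of the path. Take 100 steps computed alike whose labelled atoms bear over 0.10 e less charge, signs aside, at the transition state: acetonitrile in the conductor-like model lowers the barrier in 31 of them, leaves it about the same in 35 and raises it in 34; this step is among the 35 with about the same barrier; in SMD acetonitrile lowers this step's barrier. This step's gas-phase barrier is better taken from ωB97M-V/def2-TZVP, which on the same geometries gives 24.1 kcal/mol.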